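The forecaster's first thought on seeing `CCC(=O)[C:9]1=[CH:7][C@@:1](C)([C:5](C)=O)[CH:8]=[CH:6]1>>CCC(=O)[C:9]1=[CH:6][CH:8]=[C:1](C)[C@@H:7]1[C:5](C)=O` was of the acetyl group, expected to walk from one ring carbon to the next. As drawn, from left to right, this step is a [1,5]-sigmatropic shift of an acyl group around a cyclopentadiene ring.

The ring has five carbons. Going round, it runs C1, C7, C9, C6, C8 and back to C1. In the reactant C1 is the quaternary carbon: it bears a methyl group and the acetyl group, whose carbonyl carbon is C5. C9 bears the propanoyl group, and the ring double bonds are C7-C9 and C6-C8. In the product C5 is bonded to C7, which also carries a hydrogen, while C1 keeps its methyl group. So C5-C1 breaks and C5-C7 forms in the same step. Around the ring, C1-C8 rises to a double bond and so does C9-C6, while C7-C9 drops to a single bond, as does C6-C8.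

The forecaster reasoned that the carbonyl carbon C5 could take up electron density from the ring diene as its bond to C1 loosened. It pictured the acetyl group held in a bridged arrangement between C1 and C7, supported by its carbonyl. The forecaster expected the step to run downhill, since the C9-C6 double bond would be conjugated with the propanoyl carbonyl. The loss of the fully substituted centre at C1 should help as well. The forecaster argued that a downhill shift with a bridged acyl fragment should have its barrier held down. At the saddle point the acetyl carbon was expected to lie above C1 and C7, partly bonded to both. The forecaster reasoned that a downhill step should leave C5-C1 somewhat shorter than C5-C7. The difference was expected to be small, and the transition state should be central.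

The calculation locates a saddle point with a single imaginary frequency of 467i cm-1. The motion there involves both bonds to C5, and of the stretching of the two forming and breaking bonds in the imaginary mode, C5-C1 makes up 52%.

The bond that breaks starts from C5-C1 at 1.56 Å at the reactant end of the path, and the saddle point has C5-C1 at 1.94 Å at the transition state. The forecast of 2.05 Å for C5-C1 is 0.11 Å longer than the calculated value and counts as a hit. The bond that forms shows C5-C7 at 1.97 Å. The forecast of 2.15 Å for C5-C7 is 0.18 Å longer than the calculated value. That bond ends up as C5-C7 at 1.55 Å at the product end of the path.

A second measure helps at this point: by bond order is meant the Wiberg bond order in the IAO basis, by charge the IAO charge, at B3LYP-D3(BJ)/def2-SVP. Charges come up for the three carbons at the centre of the shift. The reactant has a charge of 0.39 e on C5 at the reactant end of the path, a charge of -0.02 e on C1 and a charge of -0.10 e on C7. The saddle point has a charge of 0.40 e on C5 at the transition state, a charge of 0.02 e on C1 and a charge of -0.13 e on C7.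

The two bonds at C5 carry a bond order of 0.37 for C5-C7 and a bond order of 0.42 for C5-C1. Around the ring the saddle point shows a bond order of 1.26 for C1-C8 and a bond order of 1.32 for C9-C6. The ring also shows a bond order of 1.32 for C7-C9 and a bond order of 1.50 for C6-C8. Measured against the two ends of the path, C5-C7 has made 38% of its change in bond order, and C5-C1 has made 54% of its change in bond order. The two forming and breaking bonds have made 46% of their change in bond order on average. The saddle point also has a synchronicity of 0.83 at the transition state. The blind forecast that the transition state would be central holds: the saddle point is central.

That leaves the energy, and one convention applies to it: what follows is electronic energy at ωB97M-V/def2-TZVP on geometries from B3LYP-D3(BJ)/def2-SVP in the gas phase, with each barrier counted from the reactant at its lowest located minimum, wherever nothing else is named. Reactant and product are separated by a reaction energy of -5.6 kcal/mol in electronic energy between the reactant and the product, each at its lowest located minimum at ωB97M-V/def2-TZVP//B3LYP-D3(BJ)/def2-SVP in the gas phase. For the step itself, the calculation gives a barrier that comes to 19.9 kcal/mol in electronic energy above the reactant at its lowest located minimum at ωB97M-V/def2-TZVP//B3LYP-D3(BJ)/def2-SVP in the gas phase. The blind forecast of 22.0 kcal/mol for the barrier in electronic energy above the reactant at its lowest located minimum at ωB97M-V/def2-TZVP//B3LYP-D3(BJ)/def2-SVP in the gas phase lies 2.1 kcal/mol over the calculated value.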